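How far along its path does the saddle point of this step lie, and does the step go with the others of its class?

Begin at the reactant end of the path, before any bond has started to change: the two partners and their product are drawn as `C1CC1[N+:4](=[CH2:8])[O-:9].COC[N:2]=[CH2:3]>>COC[N:2]1[CH2:8][N:4](C2CC2)[O:9][CH2:3]1`. The step drawn here, read from left to right, is a 1,3-dipolar cycloaddition of a nitrone to an imine.

Take the nitrone, `[CH2:8]=[N+:4]([O-:9])C1CC1`. Its central atom is N4, which carries a formal positive charge. N4 has three neighbours: the methylene carbon C8, joined by a double bond; the oxygen O9, joined by a single bond and carrying a formal negative charge; and a carbon of a cyclopropyl group, a ring of three carbons. The atoms that react in this partner therefore run C8, N4, O9, three in a row. C8 bears two hydrogens and nothing else.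

Now the imine, `[CH2:3]=[N:2]COC`. Its double bond joins N2 to the methylene carbon C3, and C3 also bears two hydrogens. N2 bears a methoxymethyl group: a methylene carbon stands next to N2, and that carbon is joined to an oxygen that bears a methyl group. The cyclopropyl group thus stands on one nitrogen of the step and the methoxymethyl group on the other, while both carbons that react are unsubstituted methylene ends.

Next, what has to happen between these atoms. Two new bonds form between the partners. C8-N2 forms, joining the methylene end of the nitrone to the imine nitrogen, and O9-C3 forms, joining the nitrone oxygen to the methylene end of the imine. C8-N4 drops to a single bond, and N2-C3 drops to a single bond. Nothing in the drawing comes apart: every connection of the two partners is still there in the product.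

That product, `COC[N:2]1[CH2:3][O:9][N:4](C2CC2)[CH2:8]1`, holds a ring of five atoms, read round as N2, C8, N4, O9, C3 and back to N2. N4 still carries the cyclopropyl group, N2 still carries the methoxymethyl group, and neither N4 nor O9 carries a formal charge any more.

At the saddle point the reacting atoms form a ring of five atoms, in an endo arrangement.

Counted from the complex of the two partners, the energies are electronic, at B3LYP-D3(BJ)/def2-SVP in the gas phase; how far a bond has come is measured by the share made of its change in Wiberg bond order from end to end of the path. This step's barrier is 12.8 kcal/mol and its reaction energy -13.5 kcal/mol. The saddle point in numbers: C8-N2 1.93 Å (bond order 0.46) and O9-C3 2.12 Å (bond order 0.36). 42%: so far, on the mean, the two forming bonds have come at the saddle point; over 39 steps of the class, computed alike, the median is 44%, and the middle eight tenths run from 39% to 47%: this step lies inside that span. These steps split at their median reaction energy, -12.6 kcal/mol: the more downhill half has its saddle points at a median of 43%, the other half at 46%: in this class the bonds have come less far at the saddle points of the more downhill steps; this step is of the more downhill half. Over 116 classes computed alike the classes' saddle points lie at a median of 27% in the most downhill third of the classes, by their median reaction energies (-107.7 kcal/mol to -31.9 kcal/mol), of 40% in the middle third and of 51% in the third at the uphill end (-6.0 kcal/mol to +37.8 kcal/mol); this step's class, at -12.6 kcal/mol, stands in the middle third; for related steps textbooks know this direction, the more downhill the earlier the saddle point, as the Hammond postulate. In this step's class the bonds have come within 5 points of the class's median in eight of ten or more of the steps: so much to allow for on a next step of the class; less far the more downhill that next step is.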